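Two bonds have to change in `C[C:6]#[N+:5][CH-:4]/[CH:10]=[C:2](/C=O)[CH3:1]>>C/[CH:6]=[N:5]/[CH:4]=[CH:10]\[C:2](C=O)=[CH2:1]`: H1-C6 forms and H1-C1 breaks. The step drawn here, read from left to right, is a [1,6] shift of hydrogen from a methyl group, cis to the dipole on the far carbon of the vinyl group, to the nitrile carbon of a C-vinyl nitrile ylide, giving a 2-azatriene. Everything else in the drawing is a shift of bonds along the chain between the two carbons that exchange the hydrogen. C1 is the methyl carbon on C2, and C2 also carries the formyl group. C2 is double-bonded to C10, C10 is joined to C4, the carbon with the formal negative charge, and C4 is joined to N5, the nitrogen with the formal positive charge. N5 is triple-bonded to C6, which carries the other methyl group. On the right the formal charges are gone. C1-C2 rises to a double bond, C2-C10 drops to a single bond, and C10-C4 rises to a double bond, while N5-C6 is drawn double.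

What has to be known? Where the hydrogen stands at the transition state, how much of each bond change has happened there, and what the step costs. The starting structure has H1-C1 measuring 1.10 Å at the reactant end of the path. The product side has H1-C6 measuring 1.11 Å at the product end of the path. And between the two? The saddle point has a single imaginary frequency of 1046i cm-1, with 1.39 Å for H1-C6 and 1.31 Å for H1-C1 at the transition state. Do those lengths tell how far each bond has come? A sceptic wants bond orders for that, and charges are IAO charges and bond orders are Wiberg bond orders in the IAO basis, at B3LYP-D3(BJ)/def2-SVP. The transition state carries an H1-C6 bond order of 0.41 at the transition state and an H1-C1 bond order of 0.51. Against the two ends of the path, H1-C6 has covered 45% of the way to its product bond order, and H1-C1 has covered 46% of the way to its product bond order. Is either bond ahead of the other? H1-C1 and H1-C6 are about equally far along at the transition state. Where does that put the saddle point? The transition state is central, and the path has a single stage.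

What about the chain at that same point? Along it, the transition state carries a C1-C2 bond order of 1.24 at the transition state and a C10-C4 bond order of 1.38. It also carries a C2-C10 bond order of 1.41 and an N5-C6 bond order of 1.93.

Does the hydrogen change its charge in transit? It has a charge of 0.12 e on H1 at the reactant end of the path and a charge of 0.12 e on H1 at the transition state. The carbon it leaves has a charge of -0.40 e on C1 at the reactant end of the path and a charge of -0.33 e on C1 at the transition state. The carbon it travels to has a charge of 0.04 e on C6 at the reactant end of the path and a charge of 0.08 e on C6 at the transition state.

That leaves the energy, and the terms have to be fixed for it: the level is M06-2X/def2-TZVP//B3LYP-D3(BJ)/def2-SVP in the gas phase, the energies are given in enthalpy and a barrier is counted from the minimum at the reactant end of the path, unless something else is named. How high is the climb? It comes out as a barrier of 13.0 kcal/mol at M06-2X/def2-TZVP//B3LYP-D3(BJ)/def2-SVP in the gas phase, in enthalpy, above the minimum at the reactant end of the path. Where does the step end? The calculation closes it with a reaction energy of -18.0 kcal/mol at M06-2X/def2-TZVP//B3LYP-D3(BJ)/def2-SVP in the gas phase, in enthalpy, between the minima at the two ends of the path.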